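The forecaster had the drawn structures in front of it, the list of bonds that change, the method and the medium. It had no geometry of the saddle point and no energy. What anyone can read from the drawing is this. The starting material `[H]/[N:1]=[C:8](\C(N)=O)[CH:7](N)[OH:2]` is an open chain. N1 is doubly bonded to C8, C8 carries a primary amide group, and the neighbouring carbon C7 carries an amino group and the hydroxyl oxygen O2. The product `NC(=O)[C:8]1([OH:2])[NH:1][CH:7]1N` is a three-membered ring made of N1, C8 and C7. To get there, C7-N1 forms, C8-O2 forms and C7-O2 breaks. The hydroxyl group moves over by one carbon, and C8-N1 drops to a single bond. The reacting atoms N1, C8, C7 and O2 make a ring of four atoms at the transition state.

From these structures the forecaster reasoned toward a barrier. It reasoned that the lone pair of the amino group on C7 should steady positive charge there as the oxygen leaves. It thought that the amide group should make C8 a fair landing place for the oxygen. Even so, the forecaster argued that sliding a hydroxyl group between adjacent carbons in a tight arrangement, with nothing to help it along, should cost a great deal of bond reorganisation. The barrier was therefore expected to be high. On the look of the saddle point, the forecaster reasoned that a small ring should lie above the open chain in energy, and that the transition state should therefore look like the ring. It expected the new bond from nitrogen to C7 to be already fairly short there, and it expected the bond from C7 to oxygen to be considerably stretched, with the oxygen bridging toward C8.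

Now the calculated saddle point, geometry before energy. The calculation gives 2.27 Å for C7-N1 and 1.70 Å for C8-O2 and 2.28 Å for C7-O2 at the transition state. For reference, the path starts with C7-O2 measuring 1.42 Å at the reactant end of the path and closes with C7-N1 measuring 1.49 Å at the product end of the path. Between the two contacts of the oxygen, C8-O2 at the transition state, 1.70 Å, is shorter than C7-O2, 2.28 Å.

How far has each bond come? A word on definitions: bond orders are Wiberg bond orders in the IAO basis and charges are IAO charges, at B3LYP-D3(BJ)/def2-SVP. By that count, C7-O2 has made 87% of its change in bond order at the transition state, and C8-O2 has made 50% of its change in bond order. For the ring closure, C7-N1 has made 11% of its change in bond order. Over all of them, the three forming and breaking bonds have made 49% of their change in bond order on average. On the sequence, along the path C7-O2 changes before C8-O2, and along the path C8-O2 changes before C7-N1. As for the overall course, the path runs in one stage. The motion across the top belongs to the arriving oxygen: C8-O2 makes up 84% of the stretching of the three forming and breaking bonds in the imaginary mode.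

The charges say where the electrons sit meanwhile. The calculation gives O2 with a charge of -0.56 e at the reactant end of the path and O2 with a charge of -0.67 e at the transition state. On the nitrogen it gives N1 with a charge of -0.39 e at the reactant end of the path and N1 with a charge of -0.62 e at the transition state.

That leaves the height of the climb. On conventions, barriers are counted from the minimum at the reactant end of the path; unless something else is named they are given in electronic energy, in the gas phase, at ωB97M-V/def2-TZVP//B3LYP-D3(BJ)/def2-SVP. The calculation gives a barrier of 48.9 kcal/mol in electronic energy above the minimum at the reactant end of the path at ωB97M-V/def2-TZVP//B3LYP-D3(BJ)/def2-SVP in the gas phase.

Guess by guess, then. On the height: the blind forecast of 48.0 kcal/mol for the barrier in electronic energy above the minimum at the reactant end of the path at ωB97M-V/def2-TZVP//B3LYP-D3(BJ)/def2-SVP in the gas phase came out 0.9 kcal/mol too low, which counts as a hit. On the ring-closing contact: the blind forecast of 1.85 Å for C7-N1 at the transition state came out 0.42 Å too short. On the departing oxygen: the forecast of 2.00 Å for C7-O2 came out 0.28 Å too short. On the position along the path: the blind forecast that the transition state would be late does not hold: this is a central transition state.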